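Which bonds have to be made and broken in `COc1ccc([C@@H:1]2[CH:9]=[CH:7][O:4]2)cc1>>COc1ccc(/[CH:1]=[CH:9]/[CH:7]=[O:4])cc1`? O4-C1 breaks. O4-C7 rises to a double bond. C9-C1 rises to a double bond. C7-C9 drops to a single bond. Nothing new gets joined between atoms that start apart: the chain C1, C9, C7, O4 keeps its sequence, and the ring link between its two ends goes. The reactant is a four-membered ring of C1, C9, C7 and O4, with the aryl ring and its methoxy group on C1 and one hydrogen on each of the three ring carbons. C1 is the stereocentre as drawn. The product is an open chain ending in an aldehyde at C7, with a trans double bond between C1 and C9, and the stereocentre at C1 is gone.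

As drawn, from left to right, this step is a four-electron ring opening of a 2H-oxete.

The saddle point and the minima on both sides were optimised at B3LYP-D3(BJ)/def2-SVP. Every other level in these notes is a single point on those geometries. How high is the barrier at each level? What does the reaction energy come to at each of them? And how large is each shift, measured against the level of the geometry?

Convention for what comes next: the level is B3LYP-D3(BJ)/def2-SVP in the gas phase and the energies are given in electronic energy, unless something else is named; a barrier is counted from the reactant at its lowest located minimum.

The reference number for this saddle point is a barrier in electronic energy above the reactant at its lowest located minimum at B3LYP-D3(BJ)/def2-SVP in the gas phase that comes to 14.3 kcal/mol. Now the single points, one functional after another and, within one functional, one basis set after the other. First on my list is a barrier in electronic energy above the reactant at its lowest located minimum at B3LYP/def2-SVP//B3LYP-D3(BJ)/def2-SVP in the gas phase that comes to 14.4 kcal/mol. Then I note a barrier in electronic energy above the reactant at its lowest located minimum at PBE0-D3(BJ)/def2-SVP//B3LYP-D3(BJ)/def2-SVP in the gas phase that comes to 18.1 kcal/mol. Beside it goes a barrier in electronic energy above the reactant at its lowest located minimum at PBE0-D3(BJ)/def2-TZVP//B3LYP-D3(BJ)/def2-SVP in the gas phase that comes to 16.5 kcal/mol. The final entry is a barrier in electronic energy above the reactant at its lowest located minimum at M06-2X/def2-TZVP//B3LYP-D3(BJ)/def2-SVP in the gas phase that comes to 21.1 kcal/mol.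

Now the two ends of the step, the four-membered ring and the open chain. What separates them in energy? The reference entry is a reaction energy in electronic energy between the separate, relaxed molecules of the two sides at B3LYP-D3(BJ)/def2-SVP in the gas phase that comes to -35.3 kcal/mol. Next I write down a reaction energy in electronic energy between the separate, relaxed molecules of the two sides at B3LYP/def2-SVP//B3LYP-D3(BJ)/def2-SVP in the gas phase that comes to -35.6 kcal/mol. The following line holds a reaction energy in electronic energy between the separate, relaxed molecules of the two sides at PBE0-D3(BJ)/def2-SVP//B3LYP-D3(BJ)/def2-SVP in the gas phase that comes to -30.5 kcal/mol. Beside it goes a reaction energy in electronic energy between the separate, relaxed molecules of the two sides at PBE0-D3(BJ)/def2-TZVP//B3LYP-D3(BJ)/def2-SVP in the gas phase that comes to -30.9 kcal/mol. The list closes with a reaction energy in electronic energy between the separate, relaxed molecules of the two sides at M06-2X/def2-TZVP//B3LYP-D3(BJ)/def2-SVP in the gas phase that comes to -29.9 kcal/mol.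

Back to the saddle point for the shifts, in the same order as the barriers. Set against B3LYP-D3(BJ)/def2-SVP, B3LYP/def2-SVP//B3LYP-D3(BJ)/def2-SVP moves the barrier, counted from the reactant at its lowest located minimum, by 0.1 kcal/mol, which counts as about the same, both in electronic energy in the gas phase. For the next single point, set against B3LYP-D3(BJ)/def2-SVP, PBE0-D3(BJ)/def2-SVP//B3LYP-D3(BJ)/def2-SVP raises the barrier, counted from the reactant at its lowest located minimum, by 3.7 kcal/mol, both in electronic energy in the gas phase. For its partner with the other basis set, set against B3LYP-D3(BJ)/def2-SVP, PBE0-D3(BJ)/def2-TZVP//B3LYP-D3(BJ)/def2-SVP raises the barrier, counted from the reactant at its lowest located minimum, by 2.2 kcal/mol, both in electronic energy in the gas phase. And for the remaining single point, set against B3LYP-D3(BJ)/def2-SVP, M06-2X/def2-TZVP//B3LYP-D3(BJ)/def2-SVP raises the barrier, counted from the reactant at its lowest located minimum, by 6.8 kcal/mol, both in electronic energy in the gas phase.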